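`[CH2:7]1[CH2:2][CH2:5][CH2:4][CH2:3][CH:6]1[C@@H:1](Oc1cc(cnc1N)-c1cn(C2CCNCC2)nc1)C`

A: Every bond survives this step, and the aminopyridine, the pyrazole, the piperidine and the ether link to C1 stay attached exactly as drawn: `[CH2:7]1[CH2:2][CH2:5][CH2:4][CH2:3][CH:6]1[C@@H:1](Oc1cc(cnc1N)-c1cn(C2CCNCC2)nc1)C`.

B: The moving part is the six-membered carbon ring, C6-C7-C2-C5-C4-C3, with C1 attached at C6 and carrying a methyl and the aryl ether oxygen. What happens there?

A: What happens here is a cyclohexane ring leaving its chair.

B: Where do the numbers come from?

A: Both geometries and energies are those of a neural network potential named OrbMol v2.

B: The forecast came first, written from the drawing and the motion alone.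

A: The forecaster read the ring as plain cyclohexane with one substituent and took the parent ring as the yardstick. The branched group on C6 looked sizeable, yet it pointed outward and seemed to add little to the start. Leaving the chair demanded a half-chair-like passage with ring torsions near eclipsing and angles opening, and C1 had to pass the hydrogens on C7 and C3 as the torsions around C6 closed, which suggested a barrier a little above the parent value. The end form seemed likely to be a twist-boat, because a true boat looked like a shallow saddle above it. The substituent could take a roomy outward site there, away from flagpole contact, and the forecaster set the end form at about the parent's cost, with perhaps a small extra from gauche contacts around the C6-C1 bond. The aminopyridine, pyrazole and piperidine portion was treated as a spectator.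

B: Now the calculation. The chair is the one in which C1 on C6 is equatorial. The ring starts as a chair and ends as a boat-like form.

A: How does the ring geometry read along the path? The total pucker of the ring reads 0.58 Å in the transition state, against 0.57 Å in the chair and 0.72 Å in the boat-like form.

B: The measure is gas-phase electronic energy, from the starting form. This step carries a 10.3 kcal/mol barrier. The path began from one starting conformer.

A: The guess for the barrier, 11.0 kcal/mol, turned out 0.7 kcal/mol too high.

B: The second minimum sits 7.1 kcal/mol above the first. The profile also holds a barrier of 3.2 kcal/mol for the way back.

A: For end minus start the guess stood at 6.0 kcal/mol, 1.1 kcal/mol too low.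

B: The potential approximates ωB97M-V in def2-TZVPD. And what lies past the boat-like form?

A: The step stops before the other chair, which was left out.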